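Bonds to make and break in `C[C:3](=[CH2:8])[CH2:7][S@:2](C)=[N:4]C(=O)c1ccccc1F>>C[C:3]([CH2:8][N:4](C(=O)c1ccccc1F)[S:2]C)=[CH2:7]`: C8-N4 forms and C7-S2 breaks. The step drawn here, read from left to right, is a [2,3] rearrangement of an allyl sulfilimine to an N-allyl sulfenamide.

Reactant first. Sulfur S2 carries a methyl group, the methylene carbon C7 by a single bond, and N4 by a double bond, and it is drawn with a defined configuration. N4 has one other substituent, an acyl group: a carbonyl carbon attached to a benzene ring that has fluorine on the ring position ortho to that attachment. The allyl unit runs from C7 through C3 to C8. C3 carries a methyl group and is joined to C7 by a single bond and to C8 by a double bond. C8 is a terminal methylene carbon with two hydrogens, and it is the atom that takes up nitrogen.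

Now the changes in the carbon chain. C3-C7 rises to a double bond, and C8-C3 drops to a single bond. The sulfur-nitrogen link is drawn double on the left and single on the right.

New in the product: N4 is an amide nitrogen bearing the acyl group, S2 and C8 through the new bond. S2 is left with just its methyl group and N4, and no configuration is drawn there. C7 is now the terminal methylene carbon of the alkene.

Geometries from B3LYP-D3(BJ)/def2-SVP; on them electronic energies in the gas phase, barriers from the reactant at its lowest located minimum. At B3LYP/def2-SVP this step's barrier is 16.3 kcal/mol, at B3LYP-D3(BJ)/def2-SVP 13.5 kcal/mol: a move by -2.8 kcal/mol. The 70 steps of its class computed alike show -2.0 kcal/mol in the median for that change, eight of ten between -3.3 kcal/mol and -0.8 kcal/mol: this step lies inside that span. The class's median added to the barrier at B3LYP/def2-SVP estimates the barrier at B3LYP-D3(BJ)/def2-SVP for a next step computed alike, 1.3 kcal/mol being the allowance: the sum lay that near in eight of ten or more of the steps counted. This step's own barriers, 16.3 kcal/mol at B3LYP/def2-SVP and 13.5 kcal/mol at B3LYP-D3(BJ)/def2-SVP, differ by 2.8 kcal/mol; the sum comes to 14.3 kcal/mol with the median, 0.8 kcal/mol away: within the allowance. This step is itself among the 70 steps counted. B3LYP-D3(BJ)/def2-SVP puts this step's barrier too low: on the same geometries ωB97M-V/def2-TZVP gives 24.8 kcal/mol.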